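`CO[C@H:9]1[C:7](=O)[CH:8]=[C:6]1C(C)=O`

Consider the reactant end of the path, before any bond has started to change. The molecule there is built on a four-membered carbon ring of the labelled atoms C6, C7, C8 and C9, and each of these four atoms carries something different. The whole change, with the labels on the reacting atoms, is drawn as `CO[C@H:9]1[C:7](=O)[CH:8]=[C:6]1C(C)=O>>CO/[CH:9]=[C:6](/C(C)=O)[CH:8]=[C:7]=O`. The step drawn here, read from left to right, is an electrocyclic ring opening of a cyclobutenone to a vinylketene.

Read the left side atom by atom. C7 is the ketone carbon: its oxygen is doubly bonded outside the ring, and its two ring neighbours are C8 and C9. C8 bears one hydrogen and stands in the ring double bond, C8-C6. C6, the other end of that double bond, bears the acetyl group, and its remaining ring neighbour is C9. C9 is the saturated ring carbon: it bears one hydrogen and the methoxy group, and it is the one stereocentre drawn in the reactant.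

Now compare the two sides bond by bond. C7-C9 breaks, and the four-membered ring opens to a chain. The remaining three ring bonds stay in place and change their order. C7-C8 rises to a double bond, and C8, C7 and the oxygen on C7 make up the ketene unit. C6-C9 rises to a double bond. C8-C6 drops to a single bond.

On the right, the carbon chain runs from C9 through C6 and C8 to C7. C9 keeps its hydrogen and its methoxy group, and in the product it is a doubly bonded carbon, with the stereocentre gone. C8 keeps its hydrogen. C6 keeps the acetyl group and is now joined to three carbons, C9, C8 and the acetyl carbon. The product is drawn with a defined double bond: the methoxy group on C9 and the chain through C8 stand on the same side of C6-C9, and the acetyl group stands on the opposite side. Both substituents stand on reacting atoms: the methoxy group on C9, at one end of the breaking bond, and the acetyl group on C6, which belongs to both C6-C9 and C8-C6.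

Counted from the minimum at the reactant end of the path, the energies are electronic, at B3LYP-D3(BJ)/def2-SVP in the gas phase; how far a bond has come is measured by the share made of its change in Wiberg bond order from end to end of the path. The step has a barrier of 29.9 kcal/mol and a reaction energy of -15.2 kcal/mol. At the saddle point C7-C9 measures 2.09 Å (bond order 0.43). The breaking bond has come 55% of its way at the saddle point; the 632 steps of its class computed alike show a median of 59%, eight of ten between 56% and 63%: this step lies at the lower edge of that span. Of these steps the half with a reaction energy of -1.5 kcal/mol or under has its saddle points at a median of 58%, the other half at 60%: in this class the bonds have come less far at the saddle points of the steps with the lower reaction energies; this step is of the half with the lower reaction energies. Its class beside two others computed alike, in the order of their median reaction energies; each gives that median and the median of how far the bonds have come at the saddle points: a loss of carbon dioxide from a dioxazolone to an isocyanate (the Lossen type), 65 steps: -46.0 kcal/mol, 45%; a [2+2] cycloaddition of two ketenes to a cyclobutane-1,3-dione, 68 steps: -27.8 kcal/mol, 39%; this step's class, 632 steps: -1.5 kcal/mol, 59%.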